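How far apart do the two methylene ends of this ylide still stand when it passes its saddle point on the way to a ring?

The step as drawn is `C[C:9](=[CH2:3])[C-:1](c1cccnc1)[N+:8](C)=[CH2:2]>>C[C:9]1=[C:1](c2cccnc2)[N:8](C)[CH2:2][CH2:3]1`.

The step drawn here, read from left to right, is a 1,5-electrocyclisation of a C-vinyl azomethine ylide.

What has to change? On the left, C3 is the methylene end of a double bond to C9, and C9 also carries a methyl group. C9 is bonded to C1, the carbon with the formal negative charge, and C1 carries the pyridine ring. C1 is bonded to N8, the nitrogen with the formal positive charge, which carries a methyl group and a double bond to the methylene carbon C2. The product holds a five-membered ring. One bond forms: C2-C3 closes that ring, and no bond breaks. In the drawing, N8-C2 drops to a single bond, C9-C3 drops to a single bond, and C1-C9 rises to a double bond.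

Where does the new bond stand at the saddle point? The optimised structure has C2-C3 measuring 2.48 Å at the transition state, against C2-C3 measuring 1.54 Å at the product end of the path.

How far is that along the way from reactant to ring? Here, by bond order is meant the Wiberg bond order in the IAO basis, by charge the IAO charge, at B3LYP-D3(BJ)/def2-SVP. The forming bond appears as C2-C3 with a bond order of 0.38 at the transition state, and C2-C3 has made 28% of its change in bond order. The saddle point is early.

What of the three bonds whose drawn order changes? The same structure holds C1-C9 with a bond order of 1.39 at the transition state, N8-C2 with a bond order of 1.33 and C9-C3 with a bond order of 1.48.

Does the charge on either methylene end change on the way to the saddle point? The calculation places -0.33 e on C2 at the reactant end of the path and -0.24 e on C2 at the transition state. At the other end of the forming bond it places -0.36 e on C3 at the reactant end of the path and -0.36 e on C3 at the transition state.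

Does the path pause anywhere between the open chain and the ring? The path runs in one stage.

How high is the climb? For the energies, the level is ωB97M-V/def2-TZVP//B3LYP-D3(BJ)/def2-SVP in the gas phase, the energies are given in electronic energy and a barrier is counted from the minimum at the reactant end of the path, unless something else is named. The calculation gives an 8.7 kcal/mol barrier in electronic energy above the minimum at the reactant end of the path at ωB97M-V/def2-TZVP//B3LYP-D3(BJ)/def2-SVP in the gas phase.

And with a continuum of acetonitrile around the molecule? At B3LYP-D3(BJ)/def2-SVP, in electronic energy, the SMD (solvation model based on density) continuum model of acetonitrile in place of the gas phase moves the barrier, counted from the reactant at its lowest located minimum, by 0.6 kcal/mol: the two values count as about the same.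

Where does the step end? The ring closes with a reaction energy of -52.1 kcal/mol in electronic energy between the minima at the two ends of the path at ωB97M-V/def2-TZVP//B3LYP-D3(BJ)/def2-SVP in the gas phase.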